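Which bonds have to be made and broken in `[CH2:7]=[N+:3]=[N-:9].COB(OC)/[CH:4]=[CH:2]/C>>COB(OC)[C@@H:4]1[CH2:7][N:3]=[N:9][C@H:2]1C`, and what does each molecule on the two sides consist of?

As drawn, from left to right, this step is a 1,3-dipolar cycloaddition of a diazo compound to an alkene.

Two bonds form: C7-C4 joins the methylene carbon of the diazo reactant to the boron-bearing alkene carbon, and N9-C2 joins the terminal nitrogen to the methyl-bearing alkene carbon. Neither bond exists on the reactant side. As drawn, no connection between atoms is cut: C7-N3 drops to a single bond, and C4-C2 drops to a single bond. One reactant is diazomethane, a chain of three heavy atoms with C7 as its methylene end, N3 in the middle with a formal positive charge, and N9 at the other end with a formal negative charge. The other reactant is a dimethyl boronate: an alkene in which C4 carries a boron atom with two methoxy groups and C2 carries a methyl group, these two substituents being drawn trans across C4-C2. The product is one neutral molecule, a ring of five atoms running C4, C7, N3, N9, C2, with a double bond between its two nitrogens. C4 and C2 are drawn as stereocentres in that ring.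

The two reaction energies told here are taken between the separate, relaxed molecules of the two sides, as the product side's energy less the reactant side's; throughout this class two molecules become one; the geometries, the harmonic frequencies and the energies all come from one level, B3LYP-D3(BJ)/def2-SVP in the gas phase. For this step the calculation gives a reaction energy of -32.4 kcal/mol in electronic energy and of -26.8 kcal/mol with zero-point energy: its correction is +5.6 kcal/mol. Every vibration keeps some energy even at absolute zero, its zero-point energy; one molecule made from two has more vibrations than the two had together. Class aside, over 22,029 computed steps in which two molecules become one, none larger than 28 non-hydrogen atoms, the middle one of the corrections is +4.5 kcal/mol; four in five stay between +3.4 kcal/mol and +5.6 kcal/mol; without a class to go by, the estimate is the electronic reaction energy plus 4.5 kcal/mol, give or take 1.1 kcal/mol. That count is mostly of cycloadditions, though, and a whole class of any kind can lie outside its margin. +4.9 kcal/mol is the median correction of 719 counted steps of this one class; four in five of them lie from +4.1 kcal/mol to +5.6 kcal/mol; this step's own correction lies at the upper end of that range. For a further step of the class: add 4.9 kcal/mol to its electronic reaction energy to obtain the one with zero-point energy; margin 0.8 kcal/mol (how far that range reaches from its median); the margins told here describe the correction's spread, not the reaction energy's accuracy. This step by the coarser rule: -27.9 kcal/mol, against -26.8 kcal/mol from the calculation, a gap of 1.1 kcal/mol, inside that rule's margin of 1.1 kcal/mol. The class's rule, worked likewise: -32.4 kcal/mol plus 4.9 kcal/mol gives -27.5 kcal/mol, 0.7 kcal/mol from the computed -26.8 kcal/mol, inside the class's margin of 0.8 kcal/mol; the nearer estimate is the class's.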